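Which bonds have to be made and broken in `CO[C:1]#[CH:2].N#CCO[BH:9]OCC#N>>CO[C:1](=[CH2:2])[B:9](OCC#N)OCC#N`? The step drawn here, read from left to right, is a hydroboration of an alkyne by a free monomeric borane, boron and hydrogen adding to one side over four centres. Look at the alkyne, `[CH:2]#[C:1]OC`. C1 and C2 share the triple bond, C1 carries a methoxy group through its oxygen, and C2 carries one hydrogen. What does the other molecule bring? In the borane, `N#CCO[BH:9]OCC#N`, B9 bears H9 and two oxygen atoms, and each oxygen leads on through a methylene group to a cyano group. The two groups on boron are identical, cyanomethoxy groups both. What sits at the reacting atoms, then? You find one oxygen on C1, one hydrogen on C2, and two oxygens and H9 on B9. Which carbon takes boron, and which takes hydrogen? The drawing answers that: C1-B9 forms at the carbon with the methoxy group, and C2-H9 forms at the carbon with the hydrogen. The B9-H9 bond breaks, and C1-C2 drops to a double bond. What is new in `[CH2:2]=[C:1](OC)[B:9](OCC#N)OCC#N`? C1 now bears boron as well as its methoxy group, and C2 is a methylene end with two hydrogens, the former H9 one of them. The two barriers told here count from the separated molecules; in this class two molecules meet at the saddle point; all at B3LYP-D3(BJ)/def2-SVP, geometries and harmonic frequencies too, as ideal gases at 298.15 K and 1 atm each. A free energy of activation holds more than the electronic barrier: the changes in zero-point energy and thermal enthalpy, and the entropy change times minus the temperature. In free energy the barrier of this step reads 35.6 kcal/mol, in electronic energy 22.0 kcal/mol: they differ by the correction, +13.6 kcal/mol. The entropy term alone comes to +13.8 kcal/mol: at the saddle point two molecules move as one unit, and free motion has turned into vibration. 76 steps of the class are counted: their median correction is +13.5 kcal/mol, and four of five run from +10.9 kcal/mol to +14.5 kcal/mol; this step's correction lies inside that range. With 13.5 kcal/mol added, the electronic barrier met the barrier in free energy within 2.6 kcal/mol in at least four of five counted steps; the same serves for a further step of the class. Checked on this step itself: 35.5 kcal/mol from the rule, 35.6 kcal/mol from the calculation, a distance of 0.1 kcal/mol, inside the margin.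

How often such an estimate holds was counted on some computed cases of the class; for further cases it may hold less often.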